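How high is the barrier on this step? I turn to the drawing first.

`C[C@H]1C[C@@H]2OC(=O)[C@H](C)[C@H]2CC=C1CC[C:7](C)=[O:3].[IrH+:1]<-1<-2<-3<-4<-5([O:4]CC[NH:5]5C)<-[c-]5(C)[c]1([c]4(C)[c]2(C)[c]53C)C>>C[C@H]1C[C@@H]2OC(=O)[C@H](C)[C@H]2CC=C1CC[C@H:7](C)[OH:3].[Ir+:1]<-1<-2<-3<-45([N:5](C)CC[O:4]5)<-[c]5([c]1([c-]2([c]4(C)[c]35C)C)C)C`

The geometries and energies stem from a neural network potential, OrbMol v2.

I start with the organic partner. A lactone ring is fused to a carbocycle that also holds an alkene, and a side chain on that carbocycle ends in a methyl ketone. C7 is the carbonyl carbon and O3 is its oxygen. Now the metal partner. At the start Ir1 holds pentamethylcyclopentadienyl and an amino alkoxide. N5 carries a methyl group and H5, an ethylene bridge joins N5 to O4, and H1 sits on Ir1. The charges drawn on the metal and on its ring cancel, and the complex is neutral. The two drawn molecules lie together as a single complex at the start and at the end.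

In kind, the step is a transfer of two hydrogens, one from iridium and one from nitrogen, to a carbonyl group.

By the drawing, C7-H1 and O3-H5 form while Ir1-H1 and N5-H5 break. The lactone and the alkene stay as drawn. C7 ends as a stereocentre carrying a methyl group, the side chain and O3. N5 and O4 both stay on Ir1 in the end form.

Which hydrogen has gone further at the transition state? What happens to the carbonyl on the way? Does the chelate on the metal tighten? And how much energy does the whole step release?

I take the hydride first. Ir1-H1 goes from 1.60 Å before the step to 1.93 Å at the transition state. C7-H1 is 1.21 Å in the transition state and 1.10 Å after the step. Now the proton. N5-H5 goes from 1.02 Å before the step to 1.15 Å at the saddle. At the transition state the angle N5-H5-O3 comes to 171°. At the transition state the hydride lies nearer to carbon than to the metal but still bridges both, and the proton is on the move. No length is given for O3-H5 at the transition state, where the method is less certain. After the step O3-H5 is 0.98 Å. The carbonyl comes next. O3-C7 passes from 1.22 Å before the step to 1.34 Å at the saddle point and to 1.42 Å after the step. The chelate comes last. Ir1-N5 moves from 2.16 Å before the step to 2.09 Å in the transition structure and to 1.96 Å after the step. At the saddle point Ir1-O4 stands at 2.01 Å; it is 2.06 Å before the step and 1.97 Å after the step.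

Now I turn to the energies.

OrbMol v2 approximates ωB97M-V/def2-TZVPD; a small network trained at that level on similar steps corrected the electronic energies.

Electronic energies contain no zero-point energy, while a hydrogen moves in this step.

Barriers are counted from the starting form, as gas-phase electronic energy.

My answer to the opening question is a saddle point 19.7 kcal/mol above the start.

One arrangement and conformer of the partners was followed, and a lower one may exist.

The second minimum sits 1.0 kcal/mol below the first. From the end form, the barrier comes to 20.7 kcal/mol for the reverse step.

This is a single step of the cycle, from a complex taken as already formed.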